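What happens in this step, and what should I allow for on its barrier?

Here is the step as drawn, with the reacting atoms labelled: `[OH+]=C([CH:4]=[CH2:7])/[C:8](Cl)=[CH:1]/F>>OC1=[C:8](Cl)[C@@H:1](F)[CH2:7][CH+:4]1`. As drawn, from left to right, this step is a Nazarov cyclisation.

Begin with the groups at the reacting atoms. C1 bears one fluorine and one hydrogen, and its neighbour C8 bears a chlorine. C7 is a terminal methylene carbon, and its neighbour C4 bears one hydrogen. The reactant is a cation with two carbon-carbon double bonds, C7-C4 and C8-C1. Both C4 and C8 are attached directly to one central carbon, and that carbon carries the oxygen through a double bond. The oxygen bears a hydrogen and the positive charge as drawn. Read along the carbon chain and you pass C7, C4, the central carbon, C8 and C1, with C7 and C1 at the two ends. The chlorine stands on an inner atom of that chain and the fluorine on an end atom, while the other arm carries hydrogens alone.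

The one bond that forms is C7-C1, and it joins the two ends of the chain. C7-C4 drops to a single bond, and C8-C1 drops to a single bond.

The product, `OC1=[C:8](Cl)[C@@H:1](F)[CH2:7][CH+:4]1`, has a new five-membered ring of carbon atoms. In it C1 is a stereocentre bearing fluorine and hydrogen, C7 is a ring methylene, and C4 bears one hydrogen and the positive charge as drawn. The oxygen is a neutral hydroxyl group on the central carbon, which is doubly bonded to C8.

The geometries come from B3LYP-D3(BJ)/def2-SVP; the barriers, electronic energies in the gas phase, count from the reactant at its lowest located minimum. At M06-2X/def2-TZVP this step's barrier is 18.4 kcal/mol, at ωB97M-V/def2-TZVP 18.2 kcal/mol: a move by -0.2 kcal/mol. Over 133 steps of the class, computed alike, that change has a median of -0.7 kcal/mol; its middle eight tenths run from -1.4 kcal/mol to -0.2 kcal/mol: this step lies at the upper edge of that span. What to allow for on a next step of this class computed alike: 0.7 kcal/mol around the barrier at M06-2X/def2-TZVP with the class's median added, as in eight of ten or more of these steps. For this step too the sum came within the allowance: 17.7 kcal/mol, 0.5 kcal/mol from its barrier at ωB97M-V/def2-TZVP; with nothing added the two barriers lie 0.2 kcal/mol apart; this step is one of the 133 steps counted.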